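`Clc1ccccc1[C:6]([CH:8]=[C:9]=[O:3])=[O:2].[CH2:4]=[O:1]>>Clc1ccccc1[C:6]1=[CH:8][C:9](=[O:3])[O:1][CH2:4][O:2]1`

`FC(F)(F)[C:6]([CH:8]=[C:9]=[O:3])=[O:2].[CH2:4]=[O:1]>>FC(F)(F)[C:6]1=[CH:8][C:9](=[O:3])[O:1][CH2:4][O:2]1`

The pair shown is made of two reactions of a single class: from left to right as drawn, a [4+2] cycloaddition of an alpha-oxoketene with a carbonyl compound to a 1,3-dioxin-4-one each time.

Both reactions, the 2-chlorophenyl member and the trifluoromethyl member, use the same carbonyl partner and the same reacting chain, and a bench chemist can do the bookkeeping for the two at once. On the left-hand side of each stand two molecules: the carbonyl compound, with C4 double-bonded to O1, and the alpha-oxoketene, in which C6 carries O2 as a ketone oxygen and is joined through C8 to the ketene carbon C9, which bears O3. On the right-hand side stands one molecule, a six-membered ring that runs C6, C8, C9, O1, C4, O2 and back to C6. Two bonds are new: O2-C4 forms, and C9-O1 forms. C4-O1 drops to a single bond, O2-C6 drops to a single bond, and C8-C9 drops to a single bond. C6-C8 rises to a double bond.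

The one group that is changed stands on C6: a 2-chlorophenyl ring in the 2-chlorophenyl member, a trifluoromethyl group in the trifluoromethyl member. It sits directly on an atom whose bonds change. On the left-hand side C6 holds it beside O2 and C8; on the right-hand side it hangs off the new ring at C6, between the ring atoms O2 and C8. The chlorine stands on the phenyl ring, on the carbon next to the one bonded to C6; the three fluorines stand on the carbon bonded to C6.

The same structures, those optimised in the gas phase, are used in both media; the reaction energies compared are electronic ones, from the single level B3LYP-D3(BJ)/def2-SVP; either member's reaction energy is a difference between the separate, relaxed molecules of the two sides: right-hand side less left-hand side; a difference of 1.0 kcal/mol or less is too close to call; above that, the lower reaction energy is the more negative or less positive one.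

The reaction energies in the gas phase are -36.4 kcal/mol (the 2-chlorophenyl member) and -35.2 kcal/mol (the trifluoromethyl member); the two differ by 1.2 kcal/mol, with the 2-chlorophenyl member the lower.

For the reaction energy in a conductor-like polarizable continuum model of toluene the calculation returns -36.2 kcal/mol for the 2-chlorophenyl member and -34.6 kcal/mol for the trifluoromethyl member: the 2-chlorophenyl member is lower in reaction energy by 1.6 kcal/mol.

The difference, the trifluoromethyl member's reaction energy less the 2-chlorophenyl member's, is itself a reaction energy: that of a formal exchange, the trifluoromethyl member's reaction run forwards and the 2-chlorophenyl member's run backwards.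

From the gas phase to the conductor-like model of toluene, +0.2 kcal/mol is the shift of the 2-chlorophenyl member's reaction energy and +0.6 kcal/mol that of the trifluoromethyl member's: the difference goes from +1.2 kcal/mol to +1.6 kcal/mol, a change of 0.4 kcal/mol.

For 824 pairs from 468 reactions of the class, a pair's difference changes by a median of 0.3 kcal/mol, against 0.9 kcal/mol for a reaction energy alone, both as sizes; in eight pairs out of ten the change is 0.6 kcal/mol or less; a lower member can be named in the gas phase in 551 pairs: in the conductor-like model of toluene the same member is lower in 524, the other in none, and the call is too close in 27; this pair is part of that count.

For a pair of the class that was not counted, no correction is applied: the difference in the gas phase is taken over in the conductor-like model of toluene, and eight times out of ten that misses by 0.6 kcal/mol or less; the lower member stays the lower in 524 of 551 pairs that can be ranked; the 0.3 kcal/mol of a difference compares with 0.9 kcal/mol for a reaction energy on its own: at least double; the counts compare one setting with the other and give no verdict on the continuum model.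

This pair's own difference changes by 0.4 kcal/mol between the two settings, within the rule's 0.6 kcal/mol; the ranking is the same both times: the 2-chlorophenyl member lies lower in the gas phase and in the conductor-like model of toluene.

How often such an estimate holds was counted on some computed cases of the class; for further cases it may hold less often.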